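Which ring of atoms holds the bond changes in this step? At the saddle point the reacting atoms form a ring of five atoms, and the reaction around them is drawn as `C=C[C:3]#[N+:6][O-:7].CCN(C)[C:4]#[N:2]>>C=C[c:3]1[n:6][o:7][c:4](N(C)CC)[n:2]1`.

The step drawn here, read from left to right, is a 1,3-dipolar cycloaddition of a nitrile oxide to a nitrile.

What does the nitrile oxide bring? In `C=C[C:3]#[N+:6][O-:7]`, C3 is joined to N6 by a triple bond, and N6 is joined to O7 by a single bond. N6 bears a formal positive charge and O7 a formal negative one. C3 also bears a vinyl group, whose double bond stands outside the labelled atoms and is drawn unchanged in the product.

What does the nitrile bring? In `CCN(C)[C:4]#[N:2]`, C4 is joined to N2 by a triple bond. C4 also bears an amino nitrogen, which carries one methyl group and one ethyl group. N2 has C4 as its only neighbour.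

Which bonds are new? Two bonds form. C3-N2 forms and joins the vinyl-bearing carbon of the nitrile oxide to the nitrogen of the nitrile. O7-C4 forms and joins the oxygen of the nitrile oxide to the amino-bearing carbon of the nitrile.

What becomes of the triple bonds? C3-N6 and N2-C4 are each drawn as triple bonds in the reactants. In the product each of them is a double bond of the new ring.

What is new in the product? The product `C=C[c:3]1[n:6][o:7][c:4](N(C)CC)[n:2]1` has a new ring of two carbons, two nitrogens and one oxygen, and it bears no formal charge. C3 now bears the vinyl group and two ring nitrogens, C4 bears the amino nitrogen, O7 and N2, and O7 has N6 and C4 as its neighbours.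

In this class two molecules meet at the saddle point; level, geometries and harmonic frequencies: B3LYP-D3(BJ)/def2-SVP; ideal gases, 298.15 K, 1 atm each; barriers count from the separated molecules. Added here are the changes in zero-point energy and thermal enthalpy and the entropy term, which is minus the temperature times the change in entropy. The barrier goes from 6.0 kcal/mol in electronic energy to 19.3 kcal/mol in free energy: by +13.3 kcal/mol. By itself the entropy term is +12.9 kcal/mol: two molecules that moved freely are one unit at the saddle point, and that motion is now vibration. 56 reactions counted for the class: a median correction of +12.7 kcal/mol, four in five between +11.7 kcal/mol and +13.6 kcal/mol; here it lies inside that range. Adding 12.7 kcal/mol to the electronic barrier of each of these reactions gave the one in free energy to within 1.0 kcal/mol in at least four cases in five: the margin to keep. Here: 6.0 kcal/mol plus 12.7 kcal/mol makes 18.7 kcal/mol, against 19.3 kcal/mol computed: 0.6 kcal/mol apart, inside the margin.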